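The ethoxy member: `CCO[C:3]1=[CH:4][N:2](C)[C:9](=[O:7])[C:8]1=O>>CCO[C:3](/[CH:4]=[N:2]/C)=[C:8]=O.[C-:9]#[O+:7]`. The benzyl member: `C[N:2]1[CH:4]=[C:3](Cc2ccccc2)[C:8](=O)[C:9]1=[O:7]>>C/[N:2]=[CH:4]/[C:3](Cc1ccccc1)=[C:8]=O.[C-:9]#[O+:7]`. As drawn, from left to right, either reaction is a loss of carbon monoxide from a pyrrole-2,3-dione to an imidoylketene.

The one difference between the two structures is the group on C3: the ethoxy member carries an ethoxy group there, attached through its oxygen, and the benzyl member carries a benzyl group, attached through its methylene carbon. The remainder of each reactant is the same. Each molecule is a five-membered ring with a methyl group on its nitrogen. Going round the ring, N2 is bonded to C9, C9 to C8, C8 to C3, C3 to C4, and C4 back to N2. C9 carries O7 as a carbonyl oxygen, C8 carries a carbonyl oxygen of its own, and C3-C4 is a carbon-carbon double bond. In both members, two bonds break: N2-C9 and C9-C8, the two ring bonds at C9. As drawn, N2-C4 rises to a double bond, C8-C3 rises to a double bond, and C3-C4 drops to a single bond. C9-O7 is drawn as a triple bond in the product. The changed group stands on C3, which is in neither breaking bond; C3 is bonded directly to C8, one end of C9-C8. The products are carbon monoxide, made up of C9 and O7, and an open chain in which C3 bears the varied group, the ketene unit through C8, and the imine carbon C4, with N2 and its methyl group at the chain end.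

All barriers here are electronic energies in the gas phase; which barrier is the lower is said only for gaps over 1.0 kcal/mol; the two barriers have the same kind of zero: the reactant at its lowest located minimum; one set of geometries, from B3LYP-D3(BJ)/def2-SVP, serves both levels. At B3LYP-D3(BJ)/def2-SVP, the ethoxy member has a barrier of 48.2 kcal/mol and the benzyl member one of 46.1 kcal/mol; the benzyl member's is the lower by 2.1 kcal/mol. The ethoxy member's barrier stands at 42.2 kcal/mol and the benzyl member's at 41.3 kcal/mol at B3LYP-D3(BJ)/def2-TZVP; with 0.9 kcal/mol between the two, the barriers are too close to call. Going from B3LYP-D3(BJ)/def2-SVP to B3LYP-D3(BJ)/def2-TZVP, the barrier of the ethoxy member moves by -6.0 kcal/mol, that of the benzyl member by -4.8 kcal/mol; the gap, the benzyl member's barrier less the ethoxy member's, goes from -2.1 kcal/mol to -0.9 kcal/mol: a move of 1.2 kcal/mol. Across 202 counted pairs of 139 reactions in this class, the sizes of the moves have these medians: 5.1 kcal/mol for a barrier, 0.3 kcal/mol for a gap; for eight of ten gaps the move is 0.5 kcal/mol or less; where the gap is called at B3LYP-D3(BJ)/def2-SVP, in 139 pairs, the order holds at B3LYP-D3(BJ)/def2-TZVP in 126, turns in none and is too close to call in 13; this pair is among those counted. As for a further pair of this class, what the gap is at B3LYP-D3(BJ)/def2-SVP serves as the estimate at B3LYP-D3(BJ)/def2-TZVP, and eight of ten stay within 0.5 kcal/mol of that; against a gap's 0.3 kcal/mol, a barrier's own median move is 5.1 kcal/mol: twice as much or more; none of these numbers says how accurate either level is. The gap of this pair moves by 1.2 kcal/mol, which lies beyond the 0.5 kcal/mol that covers eight cases of ten; the pair's order, called at B3LYP-D3(BJ)/def2-SVP, comes too close to call at B3LYP-D3(BJ)/def2-TZVP.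

How often such an estimate holds was counted on some computed cases of the class; for further cases it may hold less often.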